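`O=[C:8]([CH:4]=[N+:1]=[N-:5])[CH2:7]CC1CCC1>>[N:5]#[N:1].O=[C:8]=[CH:4][CH2:7]CC1CCC1`

`O=[C:8]([CH:4]=[N+:1]=[N-:5])[CH2:7]COC(F)(F)F>>[N:5]#[N:1].O=[C:8]=[CH:4][CH2:7]COC(F)(F)F`

Read from left to right, both reactions drawn here are of one class: each is a Wolff rearrangement.

The cyclobutyl member and the trifluoromethoxy member share one reacting unit, an alpha-diazo ketone. Its carbonyl carbon C8 carries the oxygen and is bonded to two carbons: the methylene carbon C7 and the diazo carbon C4. C4 holds one hydrogen and is bonded to N1, with the formal positive charge, and N1 to the terminal N5, with the formal negative charge. In both reactions C7-C4 forms, and C7-C8 and C4-N1 break. C8-C4, drawn single in the reactant, rises to a double bond, and N1-N5 rises to a triple bond. The members differ in one group, carried by the unlabelled methylene carbon bonded to C7. In the cyclobutyl member this group is a saturated four-membered carbon ring, attached through one ring carbon. In the trifluoromethoxy member it is an oxygen bonded to that methylene carbon and to a carbon bearing three fluorines. The group stands on no atom that gains or loses a bond, but on a neighbour of one: its attached atom lies two bonds from C7. Each reaction gives dinitrogen, made of N5 and N1, and a ketene, in which C8 is double-bonded to its oxygen and to C4, and C4 holds one hydrogen and C7, with the member's group on the chain beyond C7.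

Every barrier below is computed at B3LYP-D3(BJ)/def2-SVP in the gas phase; for either member a barrier is the height above the reactant at its lowest located minimum; no structure is optimised anew for the other kind of energy: geometries and harmonic frequencies are those of B3LYP-D3(BJ)/def2-SVP; at 1.0 kcal/mol or less a gap counts as too close to call; the free energies are for 298.15 K, each molecule taken as an ideal gas at 1 atm. The cyclobutyl member's barrier stands at 43.6 kcal/mol and the trifluoromethoxy member's at 44.9 kcal/mol in electronic energy: the cyclobutyl member has the lower barrier, by 1.3 kcal/mol. For the cyclobutyl member the barrier in free energy is 38.8 kcal/mol, for the trifluoromethoxy member it is 40.3 kcal/mol; the gap is 1.5 kcal/mol, and the lower barrier is the cyclobutyl member's. With the change of the kind of energy the cyclobutyl member's barrier moves by -4.8 kcal/mol and the trifluoromethoxy member's by -4.6 kcal/mol; the gap between the two, counted as the trifluoromethoxy member's barrier less the cyclobutyl member's, changes from +1.3 kcal/mol to +1.5 kcal/mol, by 0.2 kcal/mol. Over 65 counted pairs, made of 69 reactions of this class, the sizes of the moves have these medians: 5.0 kcal/mol for a barrier, 1.0 kcal/mol for a gap; for eight of ten gaps the move is 1.9 kcal/mol or less; of the 24 pairs with a called gap in electronic energy the order is the same in free energy for 16, the other way round for 1 and too close to call for 7; this pair is among those counted. Turning to a further pair of the class, carry the gap over from electronic energy to free energy unchanged and allow 1.9 kcal/mol, which covers eight cases of ten; against a gap's 1.0 kcal/mol, a barrier's own median move is 5.0 kcal/mol: twice as much or more; what is counted is what the change of the kind of energy does to a pair's gap, not the error of the harmonic treatment. The gap of this pair moves by 0.2 kcal/mol, which lies within the 1.9 kcal/mol that covers eight cases of ten; the pair's order holds: the cyclobutyl member has the lower barrier in electronic energy and in free energy.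

How often such an estimate holds was counted on some computed cases of the class; for further cases it may hold less often.

Outside that comparison, on the same geometries, the more reliable ωB97M-V/def2-TZVP gives electronic barriers of 33.4 kcal/mol for the cyclobutyl member and 34.7 kcal/mol for the trifluoromethoxy member.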